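On seeing `O=c1o[cH:2][cH:3][cH:4][cH:9]1.CC(=O)[C:1](C)=[CH2:5]>>CC(=O)[C@:1]1(C)[C@H:9]2C(=O)O[C@H:2]([CH:3]=[CH:4]2)[CH2:5]1`, the forecaster thought of the six-membered ring as the four-carbon component, with C2 and C9 at its ends. As drawn, from left to right, this step is a Diels-Alder reaction of a 2-pyrone with an alkene. Partner A is `O=c1[cH:9][cH:4][cH:3][cH:2]o1`, which bears C2, C3, C4 and C9, and partner B is `[CH2:5]=[C:1](C)C(C)=O`, which bears C1 and C5.

What can be read off the drawing alone? C2 carries the ring oxygen, and C9 stands next to the ring carbonyl carbon. C1 bears a methyl and an acetyl group, while C5 is a methylene end. Two bonds form, C9-C1 and C2-C5. C4-C3 rises to a double bond, C9-C4 and C3-C2 drop to single bonds, and C1-C5 drops to a single bond.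

Which of the two new contacts should be the tighter one? The forecaster reasoned that the ketone would pull density from the alkene and leave C5 as the electron-poor, open end. It reasoned, mistakenly, that the ring oxygen would make C2 the electron-rich end of the ring, whereas that oxygen in fact enriches the far end, C9. On that mistaken premise, C9 was thought to be the less nucleophilic end, though it is the more nucleophilic one. The forecaster concluded that C2-C5 should be the tighter contact, and it expected C9-C1 to stay long.

How high should the climb be? The forecaster argued that the ring should have to give up some stabilisation. It reasoned that one ketone should activate the alkene only moderately, and that the methyl on C1 should add cost.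

Where on the path should the saddle point sit? The forecaster pictured one bond far along, the other partly formed and the ring mostly intact. It judged that the transition state should be central.

Now to the calculation. The path runs in one stage, through a saddle point with a single imaginary frequency of 513i cm-1.

How wide is the gap between C9 and C1 there? The optimised structure has C9-C1 measuring 2.65 Å at the transition state. The forecast of 2.58 Å for C9-C1 came out 0.07 Å too short, which counts as a hit.

And the contact at the other end of the ring? Here the calculation has C2-C5 measuring 1.94 Å. The forecast of 2.12 Å for C2-C5 came out 0.18 Å too long.

What do the finished bonds measure? The path ends with C9-C1 measuring 1.59 Å at the product end of the path and C2-C5 measuring 1.54 Å.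

A distance is one yardstick, and bond order is another. The bond orders are of Wiberg's kind, in the IAO basis and the charges are IAO charges, at B3LYP-D3(BJ)/def2-SVP. The saddle point carries C9-C1 with a bond order of 0.20 at the transition state and C2-C5 with a bond order of 0.52. What of the bonds that were there from the start? Within the ring the calculation has C4-C3 with a bond order of 1.46, C9-C4 with a bond order of 1.43 and C3-C2 with a bond order of 1.28. The alkene of partner B stands at C1-C5 with a bond order of 1.37.

How far has each new bond travelled? C9-C1 has covered 22% of the way to its product bond order, and C2-C5 has covered 53% of the way to its product bond order. Which of them carries the motion across the saddle? Of the stretching of the two forming bonds in the imaginary mode, C2-C5 makes up 87%. On average the two forming bonds stand at 37% of their change in bond order at the transition state. The blind forecast that the transition state would be central does not hold: the saddle point is early.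

What remains to be known is the price. The level is M06-2X/def2-TZVP//B3LYP-D3(BJ)/def2-SVP in the gas phase, the energies are given in electronic energy and a barrier is counted from the complex of the two partners, unless something else is named. Which orbital pairing lies closer? The gap from the HOMO of partner B to the LUMO of partner A at B3LYP-D3(BJ)/def2-SVP, 4.9 eV, is smaller than the gap from the HOMO of partner A to the LUMO of partner B at B3LYP-D3(BJ)/def2-SVP, 5.2 eV. What does the reshaping cost each partner? The electronic distortion energy of partner A at B3LYP-D3(BJ)/def2-SVP in the gas phase, 20.6 kcal/mol, is larger than that of partner B, 13.8 kcal/mol. Against that cost stands an electronic interaction energy of -22.7 kcal/mol between the two distorted partners at the transition state at B3LYP-D3(BJ)/def2-SVP in the gas phase.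

Where does the path finish? Its balance is a -18.2 kcal/mol reaction energy at M06-2X/def2-TZVP//B3LYP-D3(BJ)/def2-SVP in the gas phase, in electronic energy, between the minima at the two ends of the path.

Two heights still have to be kept apart. One is an 11.6 kcal/mol barrier at B3LYP-D3(BJ)/def2-SVP in the gas phase, in electronic energy, above the separated molecules. The other, the height asked about from the start, is a 22.3 kcal/mol barrier at M06-2X/def2-TZVP//B3LYP-D3(BJ)/def2-SVP in the gas phase, in electronic energy, above the complex of the two partners. The blind forecast of 22.5 kcal/mol for the barrier in electronic energy above the complex of the two partners at M06-2X/def2-TZVP//B3LYP-D3(BJ)/def2-SVP in the gas phase came out 0.2 kcal/mol too high, which counts as a hit.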